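`C/[N+:5]([CH2-:8])=[CH:2]/C#N.Br[C:7]#[CH:3]`

Both reactions use the same three-atom partner, `C/[N+:5]([CH2-:8])=[CH:2]/C#N`, in which a methylene end C8 and a cyano-bearing carbon C2 flank the positively charged N5. Both pair it with a terminal alkyne whose unsubstituted end is C3. In each case C2-C7 forms and C8-C3 forms, and a five-membered ring results in which the former triple bond is drawn as a double bond and the former N5-C2 double bond as a single bond. What is changed is the group on C7 alone: bromine in `[CH:3]#[C:7]Br`, a cyano group in `[CH:3]#[C:7]C#N`. The products are `C[N:5]1[CH2:8][CH:3]=[C:7](Br)[C@@H:2]1C#N` and `C[N:5]1[CH2:8][CH:3]=[C:7](C#N)[C@H:2]1C#N`. The varied group therefore sits directly on an atom that gains a bond, and one atom away from C3.

Three questions are open. How high is each barrier? How far has each of the two new bonds come at each saddle point? Where does each step end?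

For the energies that follow, the level is ωB97M-V/def2-TZVP//B3LYP-D3(BJ)/def2-SVP in the gas phase and the energies are given in electronic energy, unless something else is named; a barrier is counted from the separated molecules. As to the effect of the exchange, from the cyano member to the bromo member the barrier in electronic energy above the separated molecules at ωB97M-V/def2-TZVP//B3LYP-D3(BJ)/def2-SVP in the gas phase goes up by 2.9 kcal/mol, from 0.2 kcal/mol to 3.1 kcal/mol.

The transition states are described through bond orders, and by bond order is meant the Wiberg bond order in the IAO basis, at B3LYP-D3(BJ)/def2-SVP. On their position along the path the calculation finds that the transition state is early in both members. The exchanged group stands on C7. The bond to ask about at once is C2-C7, and here the share of its change in bond order that C2-C7 has made at the transition state of the bromo member, 18%, is larger than that at the transition state of the cyano member, 12%. The other new bond, C8-C3, lies one atom further from the exchanged group; it is covered by the finding that the two members are about the same in the mean share of their change in bond order that the two forming bonds have made and the share of its change in bond order that C8-C3 has made, all at the transition state. Within the bromo member the two new bonds can be set against each other, and C8-C3 and C2-C7 are about equally far along at the transition state of the bromo member. For the cyano member no such ordering of the two bonds is offered in this discussion.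

How evenly do the changing bonds move in each case? The index computed for this purpose takes in all of them, and the synchronicity at the transition state of the cyano member, 0.68, is smaller than that at the transition state of the bromo member, 0.92. Whether the two saddle points are still one and the same kind of structure is left to the reader to judge from these shares and this index.

Next comes the end of the step, where the reaction energy in electronic energy between the separate, relaxed molecules of the two sides at ωB97M-V/def2-TZVP//B3LYP-D3(BJ)/def2-SVP in the gas phase for the cyano member, -78.1 kcal/mol, is higher than that for the bromo member, -82.0 kcal/mol.

One check remains, which concerns the method and not the molecules. The geometries were optimised with a different functional from the one behind the energies above, and that functional yields barriers of its own: the barrier in electronic energy above the separated molecules at B3LYP-D3(BJ)/def2-SVP in the gas phase for the bromo member, 0.8 kcal/mol, is higher than that for the cyano member, -3.2 kcal/mol.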